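`C[C:6](C)([C:5]#[CH:2])[O:7][S@:3](=O)c1cccc(F)c1`

Five atoms, C2, C5, C6, O7 and S3, form the ring in which the bonds change at the transition state of this step, and the ring runs from C2 through C5, C6, O7 and S3 back to C2: `C[C:6](C)([C:5]#[CH:2])[O:7][S@:3](=O)c1cccc(F)c1>>C[C:6](C)=[C:5]=[CH:2][S:3](=O)(c1cccc(F)c1)=[O:7]`. The step drawn here, read from left to right, is a [2,3] rearrangement of a propargyl sulfinate to an allenyl sulfone.

On the left of the arrow, C6 is a quaternary carbon: it carries two methyl groups, the oxygen O7 and the alkyne carbon C5. C5 is triply bonded to the terminal carbon C2, which bears one hydrogen. O7 links C6 to the sulfur S3, and S3 carries a second oxygen, drawn with a double bond, and a benzene ring with a fluorine in the meta position. On the right of the arrow, C2 is bonded to S3, O7 has left C6 and stands on S3 as a further double-bonded oxygen, and C6, C5 and C2 form a chain of two cumulated double bonds, with both methyl groups still on C6. As drawn, C2-S3 forms and C6-O7 breaks. C5-C6 rises to a double bond, O7-S3 rises to a double bond, and C2-C5 is drawn triple on the left and double on the right.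

Energies are given in electronic energy at B3LYP-D3(BJ)/def2-SVP in the gas phase and a barrier is counted from the minimum at the reactant end of the path, unless something else is named. Bond orders are Wiberg bond orders in the IAO basis.

The atoms to watch are C2 and S3, which are to be joined, and C6 and O7, which are to part. At 27% of the stretch of the path in which the bonds change, the electronic energy at B3LYP-D3(BJ)/def2-SVP in the gas phase is 28.0 kcal/mol above the minimum at the reactant end of the path, with C2-S3 at 2.48 Å (bond order 0.17), C6-O7 at 1.78 Å (0.60).

Where does the transition state lie on the stretch in which C2-S3 and C6-O7 change? 39% of the stretch of the path in which the bonds change lies before the transition state. How high does the transition state stand? The calculation gives the step a barrier that comes to 29.8 kcal/mol in electronic energy above the minimum at the reactant end of the path at B3LYP-D3(BJ)/def2-SVP in the gas phase. Beside it stands a barrier that comes to 30.4 kcal/mol in electronic energy above the minimum at the reactant end of the path at ωB97M-V/def2-TZVP//B3LYP-D3(BJ)/def2-SVP in the gas phase. How far have C2-S3 and C6-O7 changed at that point? At the transition state the two forming and breaking bonds stand, on average, at 44% of their change in bond order; under 40% counts as early and over 60% as late, so it is central; the per cent of the stretch measures something else, the place on the way. Along the path the bonds change in one stage.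

The next point again concerns C2-S3 and C6-O7. At 49% of the stretch of the path in which the bonds change, the electronic energy at B3LYP-D3(BJ)/def2-SVP in the gas phase is 29.0 kcal/mol above the minimum at the reactant end of the path, with C2-S3 at 2.31 Å (bond order 0.35), C6-O7 at 2.04 Å (0.30). Finally, the point at 49% of that stretch is not the path's end: its energy stands 31.0 kcal/mol above the minimum at the product end of the path. The step has a reaction energy that comes to -2.0 kcal/mol in electronic energy between the minima at the two ends of the path at B3LYP-D3(BJ)/def2-SVP in the gas phase. The def2-SVP basis is too small for the bonds of oxidised sulfur. With the geometries unchanged, a better level, ωB97M-V/def2-TZVP, gives this step a reaction energy of -13.4 kcal/mol.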